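`CC[C:5]([CH:6]=[CH2:7])=[CH2:1].C/[CH:3]=[CH:4]/[N+](=O)[O-]`

Two new bonds have to be made here: C7-C3 forms and C1-C4 forms. Nothing is broken outright. Within the diene `[CH2:7]=[CH:6][C:5](=[CH2:1])CC`, C7-C6 drops to a single bond and C5-C1 drops to a single bond, while C6-C5 rises to a double bond. In the nitroalkene `C/[CH:3]=[CH:4]/[N+](=O)[O-]`, C3-C4 drops to a single bond. C3 carries the methyl group and C4 the nitro group; C5 carries the ethyl group. The product `CCC1=CC[C@H](C)[C@@H]([N+](=O)[O-])C1` is a cyclohexene with methyl and nitro groups on neighbouring carbons. At the saddle point the reacting atoms form a ring of six atoms, and its shape is exo.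

How high is the climb to that saddle point, and what does ring closure give back? A convention comes before any energy: the level is B3LYP-D3(BJ)/def2-SVP in the gas phase and the energies are given in electronic energy, unless something else is named; a barrier is counted from the separated molecules. The optimised structures yield a barrier in electronic energy above the separated molecules at B3LYP-D3(BJ)/def2-SVP in the gas phase that comes to 10.7 kcal/mol. For the whole step they yield a reaction energy in electronic energy between the separate, relaxed molecules of the two sides at B3LYP-D3(BJ)/def2-SVP in the gas phase that comes to -49.1 kcal/mol.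

A barrier quoted to a chemist is always a barrier at some level. What do other levels say for these same structures? The saddle point and the minima on both sides are kept as optimised, and only the energy is worked out anew each time.

I start with PBE0-D3(BJ)/def2-TZVP, where the result is a barrier in electronic energy above the separated molecules at PBE0-D3(BJ)/def2-TZVP//B3LYP-D3(BJ)/def2-SVP in the gas phase that comes to 12.2 kcal/mol. Against the starting value, going from B3LYP-D3(BJ)/def2-SVP to PBE0-D3(BJ)/def2-TZVP//B3LYP-D3(BJ)/def2-SVP, in electronic energy in the gas phase, raises the barrier, counted from the separated molecules, by 1.4 kcal/mol. The reaction energy here is a reaction energy in electronic energy between the separate, relaxed molecules of the two sides at PBE0-D3(BJ)/def2-TZVP//B3LYP-D3(BJ)/def2-SVP in the gas phase that comes to -52.4 kcal/mol.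

Next is M06-2X/def2-TZVP, with a barrier in electronic energy above the separated molecules at M06-2X/def2-TZVP//B3LYP-D3(BJ)/def2-SVP in the gas phase that comes to 16.9 kcal/mol. In this case going from B3LYP-D3(BJ)/def2-SVP to M06-2X/def2-TZVP//B3LYP-D3(BJ)/def2-SVP, in electronic energy in the gas phase, raises the barrier, counted from the separated molecules, by 6.1 kcal/mol. Ring closure comes out as a reaction energy in electronic energy between the separate, relaxed molecules of the two sides at M06-2X/def2-TZVP//B3LYP-D3(BJ)/def2-SVP in the gas phase that comes to -47.9 kcal/mol.

Then come three levels with related names, taken one after another. For ωB97X-D/def2-SVP the result is a barrier in electronic energy above the separated molecules at ωB97X-D/def2-SVP//B3LYP-D3(BJ)/def2-SVP in the gas phase that comes to 14.9 kcal/mol. Here going from B3LYP-D3(BJ)/def2-SVP to ωB97X-D/def2-SVP//B3LYP-D3(BJ)/def2-SVP, in electronic energy in the gas phase, raises the barrier, counted from the separated molecules, by 4.1 kcal/mol. For ωB97X-D/def2-TZVP the result is a barrier in electronic energy above the separated molecules at ωB97X-D/def2-TZVP//B3LYP-D3(BJ)/def2-SVP in the gas phase that comes to 18.7 kcal/mol. For that one, going from B3LYP-D3(BJ)/def2-SVP to ωB97X-D/def2-TZVP//B3LYP-D3(BJ)/def2-SVP, in electronic energy in the gas phase, raises the barrier, counted from the separated molecules, by 7.9 kcal/mol.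

What remains is ωB97M-V/def2-TZVP, which has a barrier in electronic energy above the separated molecules at ωB97M-V/def2-TZVP//B3LYP-D3(BJ)/def2-SVP in the gas phase that comes to 17.8 kcal/mol. As for its shift, going from B3LYP-D3(BJ)/def2-SVP to ωB97M-V/def2-TZVP//B3LYP-D3(BJ)/def2-SVP, in electronic energy in the gas phase, raises the barrier, counted from the separated molecules, by 7.1 kcal/mol.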